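`C[Si:3](C)(c1ccncc1)[CH2:6][C:1]#[N:9]`

Notes to self on one saddle point, read at three levels. Start with what is drawn. The silicon, Si3, carries four groups: two methyl groups, a pyridine ring joined through the carbon para to the ring nitrogen, and a methylene carbon, C6. C6 is also bonded to the cyano group, where C1 is triple-bonded to N9. Walking away from Si3 along that chain, the atoms run C6, C1, N9.

The step as drawn: `C[Si:3](C)(c1ccncc1)[CH2:6][C:1]#[N:9]>>C[Si:3](C)(c1ccncc1)[N:9]=[C:1]=[CH2:6]`. As drawn, from left to right, this step is a 1,3 shift of silicon from carbon to nitrogen in alpha-silyl nitriles.

Reading the two sides against each other, Si3-N9 forms and Si3-C6 breaks. C6-C1 rises to a double bond. C1-N9 is drawn triple in the reactant and double in the product. The two methyl groups and the pyridine ring stay on silicon on both sides.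

The saddle point and the minima on both sides were optimised at B3LYP-D3(BJ)/def2-SVP, and each other level here is a single point on those structures. Two things are open. How high is the barrier for carrying silicon from C6 to N9? And how far does that number differ from level to level for this one saddle point? The level is B3LYP-D3(BJ)/def2-SVP in the gas phase, the energies are given in electronic energy and a barrier is counted from the reactant at its lowest located minimum, unless something else is named.

Shifts come first, one single point at a time. With B3LYP-D3(BJ)/def2-SVP as the reference, B3LYP/6-31G(d)//B3LYP-D3(BJ)/def2-SVP moves the barrier, counted from the reactant at its lowest located minimum, by no more than 0.2 kcal/mol, in electronic energy in the gas phase: the two values count as about the same. With B3LYP-D3(BJ)/def2-SVP as the reference, M06-2X/6-31G(d)//B3LYP-D3(BJ)/def2-SVP gives a barrier, counted from the reactant at its lowest located minimum, that is 1.1 kcal/mol lower, in electronic energy in the gas phase.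

Now the barriers themselves, for silicon passing between the two ends of the chain. Level after level on the same structures (the saddle point and the minima on both sides, from B3LYP-D3(BJ)/def2-SVP), the barrier in electronic energy above the reactant at its lowest located minimum in the gas phase reads 55.0 kcal/mol at B3LYP-D3(BJ)/def2-SVP, 55.2 kcal/mol at B3LYP/6-31G(d) and 53.9 kcal/mol at M06-2X/6-31G(d).

The other end of the path is the product `[CH2:6]=[C:1]=[N:9][Si:3](C)(C)c1ccncc1`, with silicon on N9 and C6 free of it. Where does it lie relative to the reactant `C[Si](C)(CC#N)c1ccncc1`?

For the geometry's own level, the calculation gives a reaction energy of 7.5 kcal/mol between the reactant and the product, each at its lowest located minimum, in electronic energy at B3LYP-D3(BJ)/def2-SVP in the gas phase. The first single point comes out at a reaction energy of 7.9 kcal/mol between the reactant and the product, each at its lowest located minimum, in electronic energy at B3LYP/6-31G(d)//B3LYP-D3(BJ)/def2-SVP in the gas phase. The second single point lands on a reaction energy of 11.6 kcal/mol between the reactant and the product, each at its lowest located minimum, in electronic energy at M06-2X/6-31G(d)//B3LYP-D3(BJ)/def2-SVP in the gas phase.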